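What sits on the atoms that will react? In the five-membered ring of `O=[c:1]1[o:7][c:6](-c2ccc(Br)s2)[n:4][s:3]1`, C1 carries a carbonyl oxygen and is bonded to O7 and S3, while C6 carries a bromothiophene ring and is bonded to O7 and N4. The step as drawn is `O=[c:1]1[o:7][c:6](-c2ccc(Br)s2)[n:4][s:3]1>>O=[C:1]=[O:7].Brc1ccc([C:6]#[N+:4][S-:3])s1`. The step drawn here, read from left to right, is a loss of carbon dioxide from a 1,3,4-oxathiazol-2-one to a nitrile sulfide. The drawing demands that C6-O7 and S3-C1 break: C1 and O7 leave with the carbonyl oxygen as carbon dioxide, and C6, N4 and S3 remain as a chain on the thiophene ring.

What should opening this ring cost? The forecaster reasoned that the delocalization of the ring would have to be given up, and it reasoned that two bonds would have to stretch while the electrons reorganized. It expected the thiophene ring on C6 to ease the barrier slightly by delocalizing the developing dipolar character. The forecaster thought carbon dioxide would be a strong sink, and it thought the nitrile sulfide would be a high-energy dipole. It judged that the stabilization lost in the ring would outweigh the gain from carbon dioxide, and it expected the step to end uphill on the electronic surface.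

How high is the climb, and by what measure? What follows is electronic energy at ωB97M-V/def2-TZVP on geometries from B3LYP-D3(BJ)/def2-SVP in the gas phase wherever nothing else is named, with each barrier counted from the reactant at its lowest located minimum. The calculation finds a 42.8 kcal/mol barrier in electronic energy above the reactant at its lowest located minimum at ωB97M-V/def2-TZVP//B3LYP-D3(BJ)/def2-SVP in the gas phase. As for the height of the climb, the blind forecast of 32.0 kcal/mol for the barrier in electronic energy above the reactant at its lowest located minimum at ωB97M-V/def2-TZVP//B3LYP-D3(BJ)/def2-SVP in the gas phase lies 10.8 kcal/mol under the calculated value.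

But is bare electronic energy the right measure? Zero-point energy is the next thing to ask about, and with it the calculation has a 40.7 kcal/mol barrier in electronic energy with zero-point energy above the reactant at its lowest located minimum at ωB97M-V/def2-TZVP//B3LYP-D3(BJ)/def2-SVP in the gas phase. Enthalpy comes next, with a 41.3 kcal/mol barrier in enthalpy above the reactant at its lowest located minimum at ωB97M-V/def2-TZVP//B3LYP-D3(BJ)/def2-SVP in the gas phase. The harmonic free energy brings a 39.0 kcal/mol barrier in free energy (harmonic, 1 atm) above the reactant at its lowest located minimum at ωB97M-V/def2-TZVP//B3LYP-D3(BJ)/def2-SVP in the gas phase.

What of the soft vibrations? The treatment of low modes after Grimme gives each vibration an entropy between that of a harmonic oscillator and that of a free rotor, closer to the rotor the softer the vibration, while zero-point energy and enthalpy stay harmonic. This treatment yields a 39.7 kcal/mol barrier in free energy (low modes after Grimme, 1 atm) above the reactant at its lowest located minimum at ωB97M-V/def2-TZVP//B3LYP-D3(BJ)/def2-SVP in the gas phase.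

Does the standard state matter? The harmonic treatment now gives a 39.0 kcal/mol barrier in free energy (harmonic, 1 M) above the reactant at its lowest located minimum at ωB97M-V/def2-TZVP//B3LYP-D3(BJ)/def2-SVP in the gas phase. The low-mode treatment gives a 39.7 kcal/mol barrier in free energy (low modes after Grimme, 1 M) above the reactant at its lowest located minimum at ωB97M-V/def2-TZVP//B3LYP-D3(BJ)/def2-SVP in the gas phase.

From where is all this counted? Every barrier so far starts at the reactant at its lowest located minimum. The minimum at the reactant end of the path is a starting point of its own, and from it the calculation has a 42.8 kcal/mol barrier in electronic energy above the minimum at the reactant end of the path at ωB97M-V/def2-TZVP//B3LYP-D3(BJ)/def2-SVP in the gas phase.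

Where does the step lead? The path ends with a reaction energy in electronic energy between the minima at the two ends of the path at ωB97M-V/def2-TZVP//B3LYP-D3(BJ)/def2-SVP in the gas phase that comes to 18.3 kcal/mol. The geometry level alone reports a reaction energy in electronic energy between the minima at the two ends of the path at B3LYP-D3(BJ)/def2-SVP in the gas phase that comes to 8.0 kcal/mol. The separated molecules show a reaction energy in electronic energy between the separate, relaxed molecules of the two sides at ωB97M-V/def2-TZVP//B3LYP-D3(BJ)/def2-SVP in the gas phase that comes to 22.5 kcal/mol. The blind forecast of 6.0 kcal/mol for the reaction energy in electronic energy between the separate, relaxed molecules of the two sides at ωB97M-V/def2-TZVP//B3LYP-D3(BJ)/def2-SVP in the gas phase lies 16.5 kcal/mol under the calculated value.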